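`C/[C:6](O)=[C:5](\C)[C:8](=[O:7])[NH2:3]`

Four atoms form the ring in which everything happens here: N3, C8, C5 and C6. In the starting material `C/[C:6](O)=[C:5](\C)[C:8](=[O:7])[NH2:3]` the amino group N3 sits on the carbonyl carbon C8, C8 is joined to C5, and C5 is double-bonded to C6, the carbon that carries the hydroxyl group and a methyl group. In the product `C[C@:6](O)([C:5](C)=[C:8]=[O:7])[NH2:3]` the amino group stands on C6, and C8 is left with two neighbours only, C5 and O7, each drawn with a double bond.

Reading one drawing against the other gives the list of changes. C6-N3 forms. C8-N3 breaks. C6-C5 drops to a single bond, and C8-C5 rises to a double bond. The nitrogen keeps both of its hydrogens throughout, and the hydroxyl group on C6 is untouched. So the amino group walks across from one end of a three-carbon chain to the other, and the ring of four atoms is closed at the transition state by whatever contact N3 has with both carbons.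

Three things are open for somebody who wants to know what this shift costs. How high is the barrier? Where along the change of the bonds does the top lie? And does the nitrogen let go of C8 while it takes hold of C6, or does one of these events come ahead of the other?

Two conventions are needed for the walk along the path: by bond order is meant the Wiberg bond order in the IAO basis, and energies are given in electronic energy at B3LYP-D3(BJ)/def2-SVP in the gas phase, unless something else is named, and a barrier is counted from the minimum at the reactant end of the path.

The place to look is the top of the path, and there the two distances from N3 to its old and its new carbon. The calculation gives the following: 31% into the stretch of the path in which the bonds change, the electronic energy at B3LYP-D3(BJ)/def2-SVP in the gas phase stands at 53.1 kcal/mol above the minimum at the reactant end of the path; C6-N3 is 2.09 Å long (bond order 0.37), C8-N3 is 1.52 Å long (0.85). For the height of this shift the calculation gives a barrier of 53.1 kcal/mol in electronic energy above the minimum at the reactant end of the path at B3LYP-D3(BJ)/def2-SVP in the gas phase. With the same geometries, the calculation also gives a barrier of 52.2 kcal/mol in electronic energy above the minimum at the reactant end of the path at ωB97M-V/def2-TZVP//B3LYP-D3(BJ)/def2-SVP in the gas phase.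

Next comes the product end of the path, where the thing to check is how much contact remains between N3 and the carbon it came from, and where the energy stands once the amino group has settled on C6. By the calculation, 98% into the stretch of the path in which the bonds change, the electronic energy at B3LYP-D3(BJ)/def2-SVP in the gas phase stands at 30.8 kcal/mol above the minimum at the reactant end of the path; C6-N3 is 1.48 Å long (bond order 0.95), C8-N3 is 2.34 Å long (0.10).

That leaves the question of sequence for the two bonds to nitrogen, and on this the calculation finds that along the path C8-N3 lags behind C6-N3.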